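In `O=[C:3]=[CH:8]F.C1[CH:1]=[CH:6]1>>O=[C:3]1[C@H:8](F)[C@H:6]2C[C@@H:1]12`, which bonds between C3, C8, C1 and C6 have to be made, and which have to be broken? As drawn, from left to right, this step is a [2+2] cycloaddition of a ketene with an alkene to a cyclobutanone.

C8-C6 and C3-C1 have to be made: these are the two new bonds of the product. As drawn, no bond breaks outright; C8-C3 drops to a single bond, and C1-C6 drops to a single bond. The left side holds two molecules. The ketene `O=[C:3]=[CH:8]F` has C3 doubly bonded to both oxygen and C8, and C8 carries a fluorine and a hydrogen. The second molecule, `[CH:6]1=[CH:1]C1`, is cyclopropene, in which C1 and C6 each carry a hydrogen and share a methylene carbon as ring neighbour. The right side is one molecule, `O=[C:3]1[C@H:8](F)[C@H:6]2C[C@@H:1]12`, a cyclobutanone fused to a three-membered ring. In it, C3 is the ketone carbon, C1-C6 is the bond shared by the two rings, and the drawing fixes the configuration at C8, C6 and C1.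

One set of geometries, optimised at B3LYP-D3(BJ)/def2-SVP, serves both levels; by reaction energy is meant the difference between the separate, relaxed molecules of the two sides; all energies are electronic energies in the gas phase. From B3LYP-D3(BJ)/def2-SVP to B3LYP-D3(BJ)/def2-TZVP this step's reaction energy goes from -66.5 kcal/mol to -61.5 kcal/mol; that is a shift of +5.0 kcal/mol. Among the 85 steps counted for this class, the same change of level shifts the reaction energy by +6.3 kcal/mol in the median, by +5.6 kcal/mol to +7.1 kcal/mol in eight of ten; this step, one of those counted, lies under that span. Given a further step of the class, the class's rule gives its reaction energy at B3LYP-D3(BJ)/def2-TZVP as the one at B3LYP-D3(BJ)/def2-SVP plus 6.3 kcal/mol, with a margin of 0.8 kcal/mol, that span's farthest reach from its median; the margin is on the shift between the two levels alone, not on how accurate either level is. Worked on this step, -66.5 kcal/mol plus 6.3 kcal/mol makes -60.2 kcal/mol; at B3LYP-D3(BJ)/def2-TZVP the calculation gives -61.5 kcal/mol; 1.3 kcal/mol apart, outside the margin.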